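`CC[N+:9](=[CH2:7])[O-:6].CCCC[C:8]#[CH:4]`

Notes to self. The ring to keep in view has five atoms: C7, N9 and O6 from one partner, C4 and C8 from the other. The questions below all concern the bonds around it.

The reaction as drawn: `CC[N+:9](=[CH2:7])[O-:6].CCCC[C:8]#[CH:4]>>CCCC[C:8]1=[CH:4][O:6][N:9](CC)[CH2:7]1`. As drawn, from left to right, this step is a 1,3-dipolar cycloaddition of a nitrone to an alkyne.

On the left, the nitrone `[CH2:7]=[N+:9]([O-:6])CC`: N9 carries the positive formal charge and an ethyl group, and has a double bond to C7, a methylene end, and a single bond to O6, which carries the negative formal charge. The alkyne `[CH:4]#[C:8]CCCC` has its triple bond between C8 and C4; C4 is the terminal carbon with its hydrogen, and C8 bears a butyl chain.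

Two bonds form, C7-C8 and O6-C4. Each new bond joins the two partners: C7 of the nitrone to C8 of the alkyne, O6 of the nitrone to C4 of the alkyne. C7-N9 drops to a single bond. C8-C4 is triple on the left and double on the right. The product `CCCC[C:8]1=[CH:4][O:6][N:9](CC)[CH2:7]1` has no formal charges. Going round its ring one meets C8, C4, O6, N9 and C7, then C8 again. The ethyl group stays on N9, the butyl chain on C8.

So far that is only reading the drawing; energies and bond orders have to come from the calculation. For what comes next, the setting, unless another is named: electronic energy, B3LYP-D3(BJ)/def2-SVP, the gas phase, with a barrier measured from the complex of the two partners. Also, the bond orders are of Wiberg's kind, in the IAO basis.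

Where on the way from the two partners to the ring does the transition state lie? The transition state comes at 41% of the stretch of the path in which the bonds change. Two bonds to watch there: C7-C8 and O6-C4. Once 41% of the stretch of the path in which the bonds change lies behind, the electronic energy at B3LYP-D3(BJ)/def2-SVP in the gas phase has come to 17.5 kcal/mol above the complex of the two partners; C7-C8 measures 2.16 Å (bond order 0.36), O6-C4 measures 2.12 Å (0.33).

How high is the climb to it? The calculation gives a barrier of 17.5 kcal/mol above the complex of the two partners, in electronic energy at B3LYP-D3(BJ)/def2-SVP in the gas phase. Beside it stands a barrier of 20.7 kcal/mol above the complex of the two partners, in electronic energy at ωB97M-V/def2-TZVP//B3LYP-D3(BJ)/def2-SVP in the gas phase.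

How far have the two forming bonds come at the transition state? The two forming bonds have made 33% of their change in bond order at the transition state, on average: by that measure (under 40% early, over 60% late) it is early; where it lies on the way, in per cent of the stretch, is another measure. The path has a single stage.

Next, C7-C8 and O6-C4 again, on the other side of the barrier. Once 99% of the stretch of the path in which the bonds change lies behind, the electronic energy at B3LYP-D3(BJ)/def2-SVP in the gas phase has come to 28.6 kcal/mol below the complex of the two partners; C7-C8 measures 1.55 Å (bond order 0.96), O6-C4 measures 1.45 Å (0.99).

The point at 99% of that stretch is not the path's end: its energy stands 12.0 kcal/mol above the minimum at the product end of the path. For the whole step the calculation finds a reaction energy of -40.6 kcal/mol between the minima at the two ends of the path, in electronic energy at B3LYP-D3(BJ)/def2-SVP in the gas phase.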